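`C[N+:4]([B-:9](F)(F)[CH2:8][C:1](c1ccc(Br)cc1)=[CH2:3])=[CH2:2]`

The bond to be made is C3-C2 and the bond to be broken is C8-B9, in the reaction `C[N+:4]([B-:9](F)(F)[CH2:8][C:1](c1ccc(Br)cc1)=[CH2:3])=[CH2:2]>>C[N:4]([B:9](F)F)[CH2:2][CH2:3][C:1](c1ccc(Br)cc1)=[CH2:8]`. The step drawn here, read from left to right, is a transfer of the allyl group from boron to the imine carbon within the adduct of an allylborane with an imine, over a ring of six, giving an aminoborane.

The reactant is a single molecule in which the reacting atoms run as a chain: C3, C1, C8, B9, N4, C2. At one end of this chain, C3 is a terminal methylene carbon doubly bonded to C1. C1 carries a phenyl ring with a bromine para to the point of attachment, and its third bond goes to C8, a methylene carbon singly bonded to boron. B9 bears two fluorines beside C8 and N4, and it has the formal negative charge. N4 has the formal positive charge: it bears a methyl group, is singly bonded to B9 and is doubly bonded to C2, the methylene carbon at the other end of the chain. In the step, C3-C1 drops to a single bond, C1-C8 rises to a double bond, and N4-C2 drops to a single bond. New in the product is a two-carbon link of C2 and C3 between N4 and C1, with C8 now a terminal methylene carbon on C1. B9 now bears three substituents, the two fluorines and N4, and the product has no formal charges. At the saddle point, the six reacting atoms lie in a ring, in a boat shape.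

Gas phase, electronic energies, barriers from the reactant at its lowest located minimum; the geometries come from B3LYP-D3(BJ)/def2-SVP. At B3LYP/def2-SVP this step's barrier is 12.6 kcal/mol, at B3LYP-D3(BJ)/def2-SVP 11.8 kcal/mol: a move by -0.8 kcal/mol. In its class 192 steps are computed alike, median move -1.5 kcal/mol; eight of ten moves range from -2.7 kcal/mol to -0.6 kcal/mol: this step lies inside that span. The B3LYP-D3(BJ)/def2-SVP barrier of a next step computed alike is estimated from its B3LYP/def2-SVP barrier by adding the class's median, and 1.2 kcal/mol is the allowance: it held in eight of ten or more of these steps. If nothing is added, this step's barrier at B3LYP/def2-SVP is 0.8 kcal/mol off the one at B3LYP-D3(BJ)/def2-SVP; the sum with the median is 11.1 kcal/mol, 0.7 kcal/mol the distance left: within the allowance. This step belongs to the 192 steps counted.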